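A: Start with this ketone and iridium hydride complex, `C(#Cc1ccc2c(c1)OC[C:3]2=[O:7])c1ccccc1.[IrH+:5]<-1<-2<-3<-45(<-[c]6([c]4([c-]3(C)[c]1(C)[c]26C)C)C)<-[NH2:1]CC[N:2]5S(=O)(=O)C>>C(#Cc1ccc2c(c1)OC[C@H:3]2[OH:7])c1ccccc1.[Ir+:5]<-1<-2<-3<-45([NH:1]CC[N:2]5S(=O)(C)=O)<-[c]5([c]4([c]1([c]2([c-]53C)C)C)C)C`; the phenylethynyl group, the benzene ring fused to the ring holding C3, and the carbon chain joining N1 to N2 are the same on both sides of the step.

B: In that ring the oxygen is bonded to a methylene group, and the methylene group is bonded to C3. The ligands of Ir5 at the start include pentamethylcyclopentadienyl and a mesylated ethylenediamine.

A: Behind both energies and geometries stands a neural network potential named OrbMol v2.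

B: The whole is neutral, as the charges drawn on the metal and on its ring cancel. At the start and at the end the two molecules make up a single complex.

A: The change drawn is a transfer of two hydrogens, one from iridium and one from nitrogen, to a carbonyl group.

B: In the drawing C3-H5 and O7-H1 form, and Ir5-H5 and N1-H1 break. The drawing ends on a secondary alcohol at C3 beside an iridium amide, with C3 now a stereocentre.

A: The forecaster saw the drawing, the kind of step, the method and a note on the starting form, but no number. It took the hydride on Ir5 as the nucleophile and the proton on N1 as the acid, and it pictured one concerted, uneven passage around a ring of atoms, with O7 already held by N1-H1 at the outset. It expected the hydride to lead and the proton to trail, reaching O7 only around the top or after it. It judged the electron-rich ring ligand a strong push behind the hydride, while the methanesulfonyl group on N2 left the proton on N1 little changed but made the metal hungrier for electrons and helped the unsaturated product. Donation from the ring oxygen weakened the carbonyl as a target and aryl conjugation was lost, yet the strained ring, the mild pull of the alkyne and a soft contact between the arene on C3 and the ring ligand offset part of that, and the forecaster settled on a low barrier. For the whole step it reasoned that the bonds made in the gas phase did not fully repay those broken, even with amido donation and a retained hydrogen bond, and it called the step mildly uphill. At the top it pictured the hydride fairly central and slightly late.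

B: What do the moving hydrogens do along the path?

A: At the transition state the hydride lies nearer to carbon than to the metal but still bridges both, and the proton is on the move. Ir5-H5 is 1.60 Å at the outset and 1.91 Å at the top, and N1-H1 is 1.02 Å at the outset and 1.17 Å at the top. C3-H5 is 1.23 Å at the top and 1.10 Å at the finish, and O7-H1 is 0.98 Å at the finish. The saddle-point length of O7-H1 is left out, as the method fixes it less well.

B: And the forecast lengths for the hydride?

A: For C3-H5 at the saddle the guess came to 1.55 Å, 0.32 Å too long, and for Ir5-H5 in the transition structure the guess was 1.74 Å, 0.17 Å too short.

B: What does the carbonyl unit do meanwhile?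

A: O7-C3 is 1.22 Å at the outset, 1.32 Å at the top and 1.41 Å at the finish.

B: And Ir5 with both nitrogens?

A: Ir5-N1 is 2.15 Å at the outset, 2.10 Å at the top and 1.98 Å at the finish, and Ir5-N2 runs from 2.14 Å through 2.08 Å at the top to 2.01 Å.

B: How do the atoms line up around each moving hydrogen?

A: At the top the angle Ir5-H5-C3 comes to 154°, and the angle N1-H1-O7 is 166° at the top. In the arrangement computed, the aromatic ring on C3 faces the ring ligand of Ir5.

B: OrbMol v2 approximates ωB97M-V/def2-TZVPD; a small network trained at that level on like steps corrected the electronic energies.

A: And the climb to the top?

B: Numbers mean gas-phase electronic energy, counted from the starting form. The calculation puts a barrier of 23.1 kcal/mol on this step.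

A: The barrier is counted from one arrangement and conformer of the partners, and a lower one is not ruled out.

B: The guess of 9.5 kcal/mol for the barrier came out 13.6 kcal/mol too low. Electronic energies contain no zero-point energy, while a hydrogen moves in this step.

A: And the finish against the outset?

B: The second minimum sits 8.8 kcal/mol above the first, which leaves a barrier of 14.3 kcal/mol for the way back. The guess for the end minus the start, 4.0 kcal/mol, turned out 4.8 kcal/mol too low.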